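`Fc1ccccc1[C:7]([CH:8]=[C:10]=[O:5])=[O:4].[CH2:2]=[O:3]>>Fc1ccccc1[C:7]1=[CH:8][C:10](=[O:5])[O:3][CH2:2][O:4]1`

`FC(F)(F)[C:7]([CH:8]=[C:10]=[O:5])=[O:4].[CH2:2]=[O:3]>>FC(F)(F)[C:7]1=[CH:8][C:10](=[O:5])[O:3][CH2:2][O:4]1`

Each of the two reactions drawn here, read from left to right, is a [4+2] cycloaddition of an alpha-oxoketene with a carbonyl compound to a 1,3-dioxin-4-one.

The single change between the two structures is the group on C7: the 2-fluorophenyl member carries a 2-fluorophenyl ring there, and the trifluoromethyl member carries a trifluoromethyl group. Everything else in the drawings is common to both members. The partner in each is formaldehyde, with its carbon C2 doubly bonded to O3. The other molecule is a ketene whose carbonyl carbon C10 holds O5 and is doubly bonded to C8; C8 bears one hydrogen and is joined to the ketone carbon C7, which is doubly bonded to O4. Two bonds form: O4-C2 and C10-O3. No bond breaks outright. C2-O3 drops to a single bond, as do O4-C7 and C8-C10, and C7-C8 rises to a double bond. The varied group is attached to C7, an atom that neither gains nor loses a bond partner; C7 stands next to O4, which gains one. In the 2-fluorophenyl member the fluorine sits on the ring carbon adjacent to the one bonded to C7; in the trifluoromethyl member all three fluorines sit on the carbon bonded to C7. Each product is a six-membered ring with a methylene carbon between its two ring oxygens. The ring order is O4, C7, C8, C10, O3, C2, with O5 as a carbonyl oxygen on C10 and the varied group on C7.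

Gaps of 1.0 kcal/mol or less are left uncalled; the two barriers have one kind of zero: the separated molecules; the kind of energy and the medium stay the same throughout: electronic energy, in the gas phase; each structure is the one optimised at B3LYP-D3(BJ)/def2-SVP, whatever the level of its energy.

The 2-fluorophenyl member comes to a barrier of 5.4 kcal/mol at M06-2X/def2-TZVP, the trifluoromethyl member to one of 3.0 kcal/mol, a gap of 2.4 kcal/mol with the trifluoromethyl member as the lower.

At ωB97M-V/def2-TZVP, the 2-fluorophenyl member has a barrier of 4.4 kcal/mol and the trifluoromethyl member one of 2.3 kcal/mol; between the two lies a gap of 2.1 kcal/mol, the trifluoromethyl member being the lower.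

Going from M06-2X/def2-TZVP to ωB97M-V/def2-TZVP, the barrier of the 2-fluorophenyl member moves by -1.0 kcal/mol, that of the trifluoromethyl member by -0.7 kcal/mol: the gap (the trifluoromethyl member's barrier less the 2-fluorophenyl member's) goes from -2.4 kcal/mol to -2.1 kcal/mol and so moves by 0.3 kcal/mol.

Over 628 counted pairs, made of 377 reactions of this class, the same change of level moves a barrier by 1.3 kcal/mol in the median and a pair's gap by 0.3 kcal/mol, sizes without sign; eight of ten gaps move by 0.6 kcal/mol or less; counted over the 302 pairs whose gap is called at M06-2X/def2-TZVP: the same order at ωB97M-V/def2-TZVP in 245, the other order in none, too close to call in 57; this pair is one of those counted.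

For a further pair of this class, what the gap is at M06-2X/def2-TZVP serves as the estimate at ωB97M-V/def2-TZVP, and 0.6 kcal/mol is what eight of ten keep within; the barriers themselves move at least twice as far: 1.3 kcal/mol in the median against 0.3 kcal/mol; how true either level is lies outside these numbers.

The gap of this pair moves by 0.3 kcal/mol, which lies within the 0.6 kcal/mol of eight in ten; the trifluoromethyl member has the lower barrier at M06-2X/def2-TZVP and at ωB97M-V/def2-TZVP alike: the order holds.

How often such an estimate holds was counted on some computed cases of the class; for further cases it may hold less often.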